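Let us start with what is drawn on the board, `C[C:2](=[CH2:4])[O:9][CH2:6]/[CH:5]=[CH:3]/C(=O)C(F)(F)F`. C2 carries a methyl group and the methylene end C4, and it is tied through O9 to the methylene C6. C6 is joined to C5, C5 to C3, and C3 bears the trifluoroacetyl group. To reach `C[C:2]([CH2:4][C@@H:3](C(=O)C(F)(F)F)[CH:5]=[CH2:6])=[O:9]`, C4-C3 forms and O9-C6 breaks. C2-O9 rises to a double bond, C6-C5 rises to a double bond, C4-C2 drops to a single bond and C5-C3 drops to a single bond. At the transition state the reacting atoms form a ring of six atoms, in the boat shape, with the carbonyl of the trifluoroacetyl group s-cis to the reacting C5-C3 double bond.

How high would one put the climb from the structures alone? The forecaster reasoned that the methyl group on C2 should help a little by supporting the developing carbonyl. It mistook C3 for the electrophilic alkene carbon, which in this enone is the β carbon C5, and thought that the trifluoroacetyl group on C3 would let that carbon take up electron density from C4, which should bring the barrier down. Against this, the forecaster expected the boat to cost extra over a chair through repulsion between the two three-atom fragments. For the reaction energy, the forecaster argued that trading the carbon-oxygen single bond and a carbon-carbon double bond for a carbonyl and a carbon-carbon single bond should release energy. It expected the loss of conjugation between the C5-C3 alkene and the ketone to trim that release.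

Now we need an energy, and a convention for it: the level is ωB97M-V/def2-TZVP//B3LYP-D3(BJ)/def2-SVP in the gas phase and the energies are given in electronic energy, unless something else is named; a barrier is counted from the reactant at its lowest located minimum. For our saddle point the calculation gives a barrier in electronic energy above the reactant at its lowest located minimum at ωB97M-V/def2-TZVP//B3LYP-D3(BJ)/def2-SVP in the gas phase that comes to 37.5 kcal/mol. On the height of the climb, the blind forecast of 29.0 kcal/mol for the barrier in electronic energy above the reactant at its lowest located minimum at ωB97M-V/def2-TZVP//B3LYP-D3(BJ)/def2-SVP in the gas phase was 8.5 kcal/mol too low. Between the two sides we find a -17.3 kcal/mol reaction energy in electronic energy between the separate, relaxed molecules of the two sides at ωB97M-V/def2-TZVP//B3LYP-D3(BJ)/def2-SVP in the gas phase. The blind forecast of -14.0 kcal/mol for the reaction energy in electronic energy between the separate, relaxed molecules of the two sides at ωB97M-V/def2-TZVP//B3LYP-D3(BJ)/def2-SVP in the gas phase was 3.3 kcal/mol too high.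

That is one number for this saddle point, and we can walk through the kinds of energy. With the vibrations at their lowest level counted in, going from electronic energy to electronic energy with zero-point energy at B3LYP-D3(BJ)/def2-SVP in the gas phase lowers the barrier, counted from the reactant at its lowest located minimum, by 1.5 kcal/mol. The enthalpy of activation is the difference in heat content between saddle point and reactant, thermal energy included. For that step, going from electronic energy to enthalpy at B3LYP-D3(BJ)/def2-SVP in the gas phase lowers the barrier, counted from the reactant at its lowest located minimum, by 1.8 kcal/mol. Next in line is the free energy, where the optimised structures yield a barrier in free energy (harmonic, 1 atm) above the reactant at its lowest located minimum at ωB97M-V/def2-TZVP//B3LYP-D3(BJ)/def2-SVP in the gas phase that comes to 36.8 kcal/mol. Treating the low modes after Grimme, we arrive at a barrier in free energy (low modes after Grimme, 1 atm) above the reactant at its lowest located minimum at ωB97M-V/def2-TZVP//B3LYP-D3(BJ)/def2-SVP in the gas phase that comes to 36.5 kcal/mol. As for the standard state, we write down a barrier in free energy (low modes after Grimme, 1 M) above the reactant at its lowest located minimum at ωB97M-V/def2-TZVP//B3LYP-D3(BJ)/def2-SVP in the gas phase that comes to 36.5 kcal/mol.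

What remains is the starting point of the count. Counting from where the path itself ends on the reactant side, we get a barrier in electronic energy above the minimum at the reactant end of the path at ωB97M-V/def2-TZVP//B3LYP-D3(BJ)/def2-SVP in the gas phase that comes to 35.5 kcal/mol.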